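A forecaster was given the structures of the two reactants, the bonds that change, the level and the medium, and no number from any calculation: no barrier, no length at the saddle point. The step as drawn is `FC(F)(F)CO[C@@:8]([NH2+:1]CCC)([O-:3])C1=C[C@@H]2[C@H](CC=C(C2=CC1)C)C(C)C.c1ccc[c:5]([nH:6]1)=[O:7]>>C12[C@H](C=C([C@:8]([OH:3])(OCC(F)(F)F)[NH:1]CCC)CC=2)[C@H](CC=C1C)C(C)C.c1[n:6][c:5](ccc1)[OH:7]`. In the substrate, C8 carries four groups: N1, O3, the trifluoroethoxy oxygen and a ring carbon. N1 bears a formal positive charge and two hydrogens, one of them H1, and O3 bears a formal negative charge. In the pyridone, a six-membered ring, N6 bears H6 and C5 carries the double-bonded O7. Two bonds form, O3-H6 and H1-O7, and two break, N1-H1 and N6-H6. In the products, N1 and O3 carry no formal charge, and O7 belongs to a hydroxyl group on the six-membered ring.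

The step is a proton relay through 2-pyridone that turns a zwitterionic tetrahedral adduct into the neutral form.

The forecaster reasoned that the charge-separated reactant should be very high in energy in the gas phase. It thought the alkoxide strongly basic, with the trifluoroethoxy group and the neighbouring ammonium centre tempering this somewhat. The forecaster judged the ammonium quite acidic because its carbon bears two oxygens. Neutralising the charges should therefore be strongly downhill, and the forecaster inferred that the intrinsic barrier should be low. Heavy-atom motion was expected to be small. Zero-point loss in the two stretching modes should reduce the barrier further, and the forecaster judged the entropy change negligible.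

For the shape of the saddle point, the forecaster reasoned that the alkoxide should pull H6 first. It argued that the negative charge should be the strongest driver and that the pyridone's nitrogen hydrogen should be fairly acidic. It pictured an ion pair at the saddle point, with H1 moving from N1 to O7 as the remaining event. H6 should therefore sit largely on O3, at a little over a normal hydroxyl length. H1 would be stretched and somewhat nearer N1 than O7.

For the calculation, gas-phase free energy (1 atm, 298 K, low modes treated after Grimme) is meant, measured from the reactant-side minimum; in that minimum the molecules lie together as one complex. The source of energies and coordinates is OrbMol v2, which is a neural network potential. The step has a 1.9 kcal/mol barrier. The blind guess of 3.0 kcal/mol for the barrier lies 1.1 kcal/mol over the calculated value. Beside it stands a reaction energy that comes to -2.5 kcal/mol between the path's two minima, with the products together as one complex. The barrier is counted from one conformer and arrangement of the partners, and a lower one may exist.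

Now the saddle point itself. The Wiberg bond orders come from GFN2-xTB. Around H6, the saddle point has an O3-H6 bond order of 0.50 at the transition state and an N6-H6 bond order of 0.36. Around H1, it has an H1-O7 bond order of 0.22 and an N1-H1 bond order of 0.67. Among the heavy atoms, the calculation shows a C8-O3 bond order of 1.11 and an O7-C5 bond order of 1.37.

The lengths come next, with the two outer pictures as the frame. In the reactants, the bonds that break show N1-H1 measuring 1.05 Å at the start of the path and N6-H6 measuring 1.05 Å at the reactant end of the path. In the products, the bonds that form show O3-H6 at 0.99 Å in the path's last minimum and H1-O7 measuring 1.00 Å at the end of the path. On the side of H6, the saddle point shows an N6-H6 distance of 1.35 Å in the transition state and O3-H6 measuring 1.15 Å in the transition structure. The forecast of 1.10 Å for O3-H6 is 0.05 Å shorter than the calculated value. On the side of H1, the saddle point shows H1-O7 measuring 1.45 Å at the saddle point and N1-H1 measuring 1.12 Å at the saddle. The forecast of 1.22 Å for N1-H1 is 0.10 Å longer than the calculated value. The potential mimics ωB97M-V with def2-TZVPD. A fit to DFT on like steps lowered the energy of the saddle point by three tenths of a kcal/mol.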